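The bonds to be made in `C[C:9](C(N)=O)=[O:8].C[CH2:1][CH2:3][NH2:2]>>[NH:2]=[CH2:3].C[C:9](C(N)=O)([OH:8])[CH2:1]C` are C1-C9 and H2-O8, those to be broken C3-C1 and N2-H2: how far apart do the two computed barriers of this step stand on one set of geometries, and what is to be allowed for on a next step of its class?

What changes in this step is this: a carbon-carbon bond forms, a hydrogen-oxygen bond forms, a carbon-carbon bond breaks, a hydrogen-nitrogen bond breaks, a carbon-nitrogen single bond becomes a double bond and a carbon-oxygen double bond becomes a single bond; the class of this step holds steps that start from two molecules, taken from a public data set and computed anew, that share one pattern of such changes with it. Of a structure only the changing bonds, and which of them have an atom in common, decide on membership; 10 non-hydrogen atoms is the largest member's size.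

The molecule `C[C:9](C(N)=O)=[O:8]` is a ketone joined directly to a primary amide: C9 is double-bonded to O8 and carries a methyl group and the amide carbon. Its partner `C[CH2:1][CH2:3][NH2:2]` is propylamine, a straight chain in which the methylene carbon C1 bears the terminal methyl group and is joined to the methylene carbon C3, and C3 bears the amino nitrogen N2 with H2 and a second hydrogen. C3-C1 breaks, and C1 forms the new bond C1-C9 with its methyl group attached. N2-H2 breaks and H2-O8 forms. C9-O8 drops to a single bond, and C3-N2 rises to a double bond. At the saddle point the reacting atoms C1, C3, N2, H2, O8 and C9 form a ring of six atoms. One product, `[NH:2]=[CH2:3]`, is methanimine, with C3 as a methylene end. In the other, `C[C:9](C(N)=O)([OH:8])[CH2:1]C`, C9 newly bears a hydroxyl group, made of O8 and the former H2, and an ethyl group through C1, which gives C9 four different groups.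

The geometries come from B3LYP-D3(BJ)/def2-SVP; the barriers, electronic energies in the gas phase, count from the separated molecules. +9.3 kcal/mol: by so much this step's barrier moves from B3LYP-D3(BJ)/def2-SVP, 65.6 kcal/mol, to ωB97M-V/def2-TZVP, 74.9 kcal/mol. Among the 98 steps of its class computed alike the median move is +10.1 kcal/mol; between +8.2 kcal/mol and +12.1 kcal/mol lie eight of ten: this step lies inside that span. Take the barrier at B3LYP-D3(BJ)/def2-SVP of a next step computed alike and add the median of its class; the barrier at ωB97M-V/def2-TZVP should lie within 2.0 kcal/mol of that: the sum lay that near in eight of ten or more of the steps counted. 9.3 kcal/mol is this step's miss with nothing added, 0.8 kcal/mol its miss with the median added (65.6 kcal/mol gives 75.7 kcal/mol, against 74.9 kcal/mol at ωB97M-V/def2-TZVP); the second is within the allowance. This step is one of the 98 steps counted.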